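Start with what the forecaster could see, and what it could not. It saw the two drawn structures, the list of bonds that change, and the method to be used. It saw no energy, no length and no bond order from the calculation. You are in the same position for the next few minutes, so look at the reactant, `C=[C:3]([N:1]=[C:5]=N)[C:7](C)=O`, and at the product, `[H]/N=[C:5](\[N:1]=[C:3]=C)[C:7](C)=O`.

What can you read off these drawings? The acetyl carbon C7 sits on C3 in the reactant and on C5 in the product. C3 and C5 are both joined to N1, which stays where it is. So C7-C3 breaks and C7-C5 forms. Which atoms have to come together for that? C7, C3, N1 and C5, and the reacting atoms form a ring of four atoms at the transition state.

Now the forecast. The forecaster reasoned that a four-membered arrangement and the loss of a true carbon-carbon single bond should both make the climb costly. It thought that two things would ease the cost. To the forecaster, the carbonyl group on C7 could take up electron density from the breaking bond and pass it on to C5, which it pictured as a ready receiver of an acyl group. It reasoned as well that donation from the alkene end through N1 would help to release C7 from C3. The forecaster judged the product to be without special stabilisation, so it expected the transition state to be central. For the two carbon-carbon distances it expected values close to each other, and it guessed that the breaking one would be the longer of the two.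

Then comes the optimised saddle point. Is it a proper one? Its vibrational analysis shows a single imaginary frequency of 1133i cm-1, and the path has a single stage. Which atoms move in that mode? In the calculation C7-C5 makes up 51% of the stretching of the two forming and breaking bonds in the imaginary mode, while C7-C3 makes up 49% of the stretching of the two forming and breaking bonds in the imaginary mode.

Take the new bond. The computed geometry has C7-C5 measuring 1.91 Å at the transition state, against C7-C5 measuring 1.53 Å at the product end of the path. On that distance, the blind forecast of 1.98 Å for C7-C5 at the transition state was 0.07 Å too long, which counts as a hit.

Next the old bond. You start from C7-C3 measuring 1.52 Å at the reactant end of the path, and the saddle point has C7-C3 measuring 2.00 Å at the transition state. The forecast of 2.05 Å for C7-C3 was 0.05 Å too long, which counts as a hit.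

How far has the bonding itself changed? A word on terms: charges are IAO charges and bond orders are Wiberg bond orders in the IAO basis. The calculation finds a bond order of 0.40 for C7-C5 at the transition state and a bond order of 0.39 for C7-C3. The two bonds to the bridging nitrogen come with a bond order of 1.39 for C3-N1 and a bond order of 1.39 for N1-C5. Counted as progress, C7-C5 has covered 43% of the way to its product bond order, and C7-C3 has covered 60% of the way to its product bond order. As an average, the two forming and breaking bonds have made 51% of their change in bond order on average. As to where the saddle point lies along the path, the blind forecast that the transition state would be central holds: the transition state is central.

The charges are quickly told. C7 carries 0.36 e on C7 at the reactant end of the path and 0.39 e on C7 at the transition state. For C5 you find 0.33 e on C5 at the reactant end of the path and 0.21 e on C5 at the transition state.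

That leaves the energies, and you need the convention for them: unless something else is named, an energy here is an electronic energy at B3LYP-D3(BJ)/def2-SVP in the gas phase, and a barrier is counted from the minimum at the reactant end of the path. From one end of the path to the other, the step comes with a reaction energy of 12.2 kcal/mol in electronic energy between the minima at the two ends of the path at B3LYP-D3(BJ)/def2-SVP in the gas phase. And how high is the climb? The saddle point stands for a barrier of 91.3 kcal/mol in electronic energy above the minimum at the reactant end of the path at B3LYP-D3(BJ)/def2-SVP in the gas phase. Set against this number, the blind forecast of 32.0 kcal/mol for the barrier in electronic energy above the minimum at the reactant end of the path at B3LYP-D3(BJ)/def2-SVP in the gas phase was 59.3 kcal/mol too low.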